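Question: what is the barrier of this step, and what does the number depend on?

The reacting atoms of `CCC[C:5]([CH:7]=[CH2:6])=[CH2:1].O=[N+]([O-])[CH:4]=[CH2:3]>>CCC[C:5]1=[CH:7][CH2:6][C@@H:4]([N+](=O)[O-])[CH2:3][CH2:1]1` form a ring of six: C1, C5, C7, C6, C4 and C3. As drawn, from left to right, this step is a Diels-Alder reaction. Two bonds form: C6-C4 and C1-C3. C5-C1 drops to a single bond, C6-C7 drops to a single bond, C4-C3 drops to a single bond, and C7-C5 rises to a double bond. The nitro group stands on C4, the propyl chain on C5, and the transition state has the exo shape.

How high does the saddle point lie, which kind of energy is quoted, and from which zero is it counted? The level is ωB97M-V/def2-TZVP//B3LYP-D3(BJ)/def2-SVP in the gas phase, the energies are given in electronic energy and a barrier is counted from the separated molecules, unless something else is named. On that footing the calculation arrives at a 14.7 kcal/mol barrier at ωB97M-V/def2-TZVP//B3LYP-D3(BJ)/def2-SVP in the gas phase, in electronic energy, above the separated molecules.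

The answer now moves through the kinds of energy in turn. The first correction brings a 16.4 kcal/mol barrier at ωB97M-V/def2-TZVP//B3LYP-D3(BJ)/def2-SVP in the gas phase, in electronic energy with zero-point energy, above the separated molecules. The next rung of the ladder is a 15.7 kcal/mol barrier at ωB97M-V/def2-TZVP//B3LYP-D3(BJ)/def2-SVP in the gas phase, in enthalpy, above the separated molecules. The ladder continues with a 29.2 kcal/mol barrier at ωB97M-V/def2-TZVP//B3LYP-D3(BJ)/def2-SVP in the gas phase, in free energy (harmonic, 1 atm), above the separated molecules. The treatment of the low modes is a separate choice, and it leads to a 30.0 kcal/mol barrier at ωB97M-V/def2-TZVP//B3LYP-D3(BJ)/def2-SVP in the gas phase, in free energy (low modes after Grimme, 1 atm), above the separated molecules.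

A standard state names the concentration or pressure at which each species is taken when its free energy is quoted. Changing that reference in the harmonic treatment gives a 27.3 kcal/mol barrier at ωB97M-V/def2-TZVP//B3LYP-D3(BJ)/def2-SVP in the gas phase, in free energy (harmonic, 1 M), above the separated molecules. The last rung is a 28.1 kcal/mol barrier at ωB97M-V/def2-TZVP//B3LYP-D3(BJ)/def2-SVP in the gas phase, in free energy (low modes after Grimme, 1 M), above the separated molecules.

From where is the barrier counted? Two partners offer two zeros: the separated molecules and the complex that they form. The second zero yields a 17.5 kcal/mol barrier at ωB97M-V/def2-TZVP//B3LYP-D3(BJ)/def2-SVP in the gas phase, in electronic energy, above the complex of the two partners. The last kind of energy on this zero carries a 20.6 kcal/mol barrier at ωB97M-V/def2-TZVP//B3LYP-D3(BJ)/def2-SVP in the gas phase, in free energy (low modes after Grimme, 1 M), above the complex of the two partners.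

How far apart do the two zeros lie? Counted from the complex of the two partners the barrier in electronic energy at B3LYP-D3(BJ)/def2-SVP in the gas phase is 4.1 kcal/mol higher than counted from the separated molecules. The depth of the complex is no sharp number here: in a double-zeta basis close partners borrow each other's basis functions, and that lowers both the complex and the transition state by a few kcal/mol against the separated molecules.

Where does the step lead? The path ends at `CCC[C:5]1=[CH:7][CH2:6][C@@H:4]([N+](=O)[O-])[CH2:3][CH2:1]1`, a six-membered ring with the nitro group on C4. The step has a reaction energy of -44.2 kcal/mol at ωB97M-V/def2-TZVP//B3LYP-D3(BJ)/def2-SVP in the gas phase, in electronic energy, between the minima at the two ends of the path. The path shows a reaction energy of -42.6 kcal/mol at B3LYP-D3(BJ)/def2-SVP in the gas phase, in electronic energy, between the minima at the two ends of the path.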